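`CC(C)c1ccc([CH2:3][c:1]2[n:2][o:8][c:7](=O)[o:4]2)cc1`

Let us start with what is on the board. The reactant has a five-membered ring with two carbons, one nitrogen and two oxygens. A methylene carbon, C3, hangs on the ring carbon C1, and C3 in turn carries a benzene ring with an isopropyl group para to it. Going round the ring from C1 we meet N2, O8, C7 and O4, and O4 closes back onto C1. C7 sits between the two ring oxygens and also carries a carbonyl oxygen outside the ring. C3 has its bond to C1 and none to N2, although N2 is the next atom along from C1.

Here is the step as drawn: `CC(C)c1ccc([CH2:3][c:1]2[n:2][o:8][c:7](=O)[o:4]2)cc1>>CC(C)c1ccc([CH2:3][N:2]=[C:1]=[O:4])cc1.O=[C:7]=[O:8]`. The step drawn here, read from left to right, is a loss of carbon dioxide from a dioxazolone to an isocyanate (the Lossen type).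

Let us read the two sides against each other. C3-N2 forms, while C3-C1, N2-O8 and C7-O4 break. That makes three bonds broken and one made. C1-O4 rises to a double bond in the isocyanate, and O8-C7 rises to a double bond in the carbon dioxide. The carbonyl oxygen on C7 goes with that carbon dioxide, and the benzene ring and its isopropyl group are drawn alike on both sides.

The drawing tells us which bonds are involved. It leaves open the energy of all this and the order of events, so we need numbers, and with them a convention: energies are given in electronic energy at B3LYP-D3(BJ)/def2-SVP in the gas phase, unless something else is named, and a barrier is counted from the minimum at the reactant end of the path. Bond orders are Wiberg bond orders in the IAO basis.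

Now we walk along the path from the reactant end, and we begin with the ring bonds C7-O4 and N2-O8, keeping C3 in view. At 24% of the stretch of the path in which the bonds change the electronic energy at B3LYP-D3(BJ)/def2-SVP in the gas phase is 32.6 kcal/mol above the minimum at the reactant end of the path, with C3-N2 at 2.32 Å (bond order 0.05), C3-C1 at 1.54 Å (0.90), N2-O8 at 1.75 Å (0.61), C7-O4 at 1.95 Å (0.37).

Where does the transition state lie? The transition state lies at 36% of the stretch of the path in which the bonds change. Judged by how far the bond changes have come, the transition state is central.

How high is that saddle point? The calculation puts it at a barrier of 37.2 kcal/mol in electronic energy above the minimum at the reactant end of the path at B3LYP-D3(BJ)/def2-SVP in the gas phase. Beside it stands a barrier of 41.9 kcal/mol in electronic energy above the minimum at the reactant end of the path at ωB97M-V/def2-TZVP//B3LYP-D3(BJ)/def2-SVP in the gas phase.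

Do the bonds change together or one after the other? Along the path N2-O8 changes before C3-N2. On the other pair, along the path C3-C1 lags behind C7-O4. Along the path the bonds change in one stage.

We turn now to C3, bonded to C1 in the reactant and to N2 in the isocyanate. Where does C3 stand between those two partners further along? At 51% of the stretch of the path in which the bonds change the electronic energy at B3LYP-D3(BJ)/def2-SVP in the gas phase is 31.0 kcal/mol above the minimum at the reactant end of the path, with C3-N2 at 2.11 Å (bond order 0.30), C3-C1 at 1.69 Å (0.58), N2-O8 at 2.18 Å (0.09), C7-O4 at 2.33 Å (0.07).

At 51% of that stretch the path is not yet at its end: the energy there lies 76.1 kcal/mol above the minimum at the product end of the path. The calculation gives a -45.1 kcal/mol reaction energy in electronic energy between the minima at the two ends of the path at B3LYP-D3(BJ)/def2-SVP in the gas phase.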